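An azide chain with a fluorophenyl group on one end meets an alkyne with a methyl group on one carbon and a bromine atom on the other: `Fc1ccc([N:7]=[N+:1]=[N-:5])cc1.C[C:3]#[C:4]Br>>C[c:3]1[n:5][n:1][n:7](-c2ccc(F)cc2)[c:4]1Br`. On the azide side, N7 bears the fluorophenyl ring, whose fluorine stands para to that nitrogen. N1 is the central atom of the chain and carries the formal positive charge, and the terminal N5 carries the formal negative charge and no substituent. On the alkyne side, C3 bears the methyl group and C4 bears the bromine, so the two ends of the triple bond differ. The azide offers two ends, N7 and N5, to the two alkyne carbons, so two pairings can be written. The product as drawn shows which pairing this step makes: N7 is joined to C4, and N5 is joined to C3. Two bonds form, and no bond breaks. Walking round the product ring gives C3, N5, N1, N7, C4 and back to C3: five ring atoms, of which three are nitrogen and two are carbon. The carbon-carbon triple bond of the alkyne becomes a ring bond, and the two nitrogen-nitrogen bonds of the azide become ring bonds as well. Every substituent keeps its atom: the bromine stays on C4, the methyl group on C3 and the fluorophenyl group on N7. The bromine therefore ends up on the ring carbon next to the aryl-bearing nitrogen, and the methyl group on the ring carbon next to N5. No atom leaves, so the product holds every atom of the two reactants. At the saddle point the reacting atoms form a ring of five atoms: N7, N1, N5, C3 and C4. How high does this saddle point stand above the complex of the two partners? Energies are electronic, at B3LYP-D3(BJ)/def2-SVP; the barrier is counted from the complex of the two partners; each number in a solvent rests on single points at the gas-phase geometries and is set against the gas phase; 0.5 kcal/mol or less counts as about the same. The calculation assigns this step a barrier of 21.7 kcal/mol in the gas phase. The conductor-like model raises the barrier by 0.7 kcal/mol in acetonitrile and raises it by 0.4 kcal/mol in toluene: the second counts as about the same as in the gas phase. SMD lowers the barrier by 0.3 kcal/mol in acetonitrile and lowers it by 0.9 kcal/mol in toluene: the first counts as about the same as in the gas phase. Between the conductor-like model and SMD the barrier differs most for toluene: by 1.3 kcal/mol, SMD's being the lower. Charges are IAO charges. The labelled atoms are the three azide nitrogens N7, N1 and N5 and the two alkyne carbons C3 and C4; at them N7-C4 and N5-C3 form, while N7-N1, N1-N5 and C4-C3 drop in bond order. Signs aside, the labelled atoms bear 0.26 e less charge at the transition state than at the reactant end of the path. In every 100 steps computed alike whose labelled atoms bear over 0.10 e less charge, signs aside, at the transition state, acetonitrile in the conductor-like model lowers the barrier in 31, raises it in 34 and leaves it about the same in 35: this step belongs to the 34 with the higher barrier; in SMD acetonitrile leaves this step's barrier about the same.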